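`C/[C:7](=[CH:2]/[C:3](C(F)(F)F)=[O:1])[O:9][C:4](=O)c1ccccc1F>>C[C:7](/[CH:2]=[C:3](/C(F)(F)F)[O:1][C:4](=O)c1ccccc1F)=[O:9]`

`C/[C:7](=[CH:2]/[C:3](C(F)(F)F)=[O:1])[O:9][C:4](=O)c1ccc(C#N)cc1>>C[C:7](/[CH:2]=[C:3](/C(F)(F)F)[O:1][C:4](=O)c1ccc(C#N)cc1)=[O:9]`

As drawn, from left to right, either reaction is a 1,5-shift of an acyl group between the two oxygens of an enol ester of a 1,3-dicarbonyl compound.

Common to both reactions is the chain that carries the acyl group. A methyl group stands on C7, which also carries O9 and is joined by a double bond to C2. C2 bears one hydrogen and is bonded to C3, a ketone carbon that holds O1 and a trifluoromethyl group. O9 links this chain to C4, the carbonyl carbon of an aroyl ester. In both reactions, O1-C4 forms and O9-C4 breaks. Along the chain, O1-C3 drops to a single bond, C3-C2 rises to a double bond, C2-C7 drops to a single bond, and C7-O9 rises to a double bond.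

The one change between the reactions lies in the aromatic ring on C4, the atom at which both the forming and the breaking bond end. The 2-fluorophenyl member has a fluorine on the ring carbon next to the one bonded to C4. The 4-cyanophenyl member has a cyano group on the ring carbon opposite the one bonded to C4. Neither substituent stands on a reacting atom or on an atom bonded to one.

Each product is again an enol ester. C7 is now the carbon of a methyl ketone with O9 as its oxygen, and C3 carries the trifluoromethyl group and the ester oxygen O1, which holds the aroyl group.

The zero of both barriers is the reactant at its lowest located minimum; both kinds of energy are asked on one set of geometries, optimised at B3LYP-D3(BJ)/def2-SVP, with the harmonic frequencies from there; all barriers here come from one level, B3LYP-D3(BJ)/def2-SVP, in the gas phase; gaps of 1.0 kcal/mol or less are left uncalled; a free energy here means 298.15 K and an ideal gas at 1 atm for every molecule.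

In electronic energy the calculation gives 13.8 kcal/mol for the 2-fluorophenyl member and 15.7 kcal/mol for the 4-cyanophenyl member, a gap of 1.9 kcal/mol with the 2-fluorophenyl member as the lower.

In free energy the barrier is 14.0 kcal/mol for the 2-fluorophenyl member and 16.1 kcal/mol for the 4-cyanophenyl member: the two lie 2.1 kcal/mol apart, and the 2-fluorophenyl member has the lower barrier.

The barriers move by +0.2 kcal/mol for the 2-fluorophenyl member and by +0.4 kcal/mol for the 4-cyanophenyl member between electronic energy and free energy; the 4-cyanophenyl member's barrier less the 2-fluorophenyl member's makes a gap of +1.9 kcal/mol before the change and of +2.1 kcal/mol after, a move of 0.2 kcal/mol.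

Among 311 counted pairs that 235 reactions of the class form, the same change of the kind of energy moves a barrier by 0.6 kcal/mol in the median and a pair's gap by 0.4 kcal/mol, sizes without sign; eight of ten gaps move by 0.7 kcal/mol or less; counted over the 175 pairs whose gap is called in electronic energy: the same order in free energy in 148, the other order in none, too close to call in 27; this pair is one of those counted.

If a further pair of this class is in question, the gap in free energy is estimated as the gap in electronic energy, plus or minus 0.7 kcal/mol in eight cases of ten; the barriers themselves move somewhat further: 0.6 kcal/mol in the median against 0.4 kcal/mol, less than twice as far; these numbers leave aside how near the harmonic treatment comes to the truth.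

With 0.2 kcal/mol, the move of this pair's gap lies within the 0.7 kcal/mol that eight of ten keep; the 2-fluorophenyl member has the lower barrier in electronic energy and in free energy alike: the order holds.

How often such an estimate holds was counted on some computed cases of the class; for further cases it may hold less often.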